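Start with what the drawings show. `[CH2:4]=[N+:3]([O-:7])CC` and `[CH2:4]=[N+:3]([O-:7])CC(=O)OC` share one core: C4 is doubly bonded to a positively charged N3, and N3 also carries the negatively charged O7. On N3 the first molecule has an ethyl group. The second has a (methoxycarbonyl)methyl group, in which a methylene links N3 to the ester group. Both meet the same partner, `O=C1[CH:2]=[CH:9]CO1`, a five-membered ring with a double bond between C9 and C2, where C2 stands next to the ring carbonyl carbon. Nothing else differs.

The change itself is `CC[N+:3](=[CH2:4])[O-:7].O=C1OC[CH:9]=[CH:2]1>>CC[N:3]1[CH2:4][C@H:9]2COC(=O)[C@H:2]2[O:7]1`. Two bonds form, C4-C9 and O7-C2, and a new five-membered ring closes. C4-N3 drops to a single bond. C9-C2 drops to a single bond as well. The varied group sits on N3. N3 forms no new bond itself, while its neighbours C4 and O7 each form one.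

What has to be known? Does a change on this atom touch the barrier at all, and in which direction? Does it reach the two new bonds? Does it reach the energy of the whole step? The drawings answer none of these, and each needs its own number.

Unless something else is named, an energy here is an electronic energy at ωB97M-V/def2-TZVP on geometries from B3LYP-D3(BJ)/def2-SVP in the gas phase, and a barrier is counted from the separated molecules. For this pair, going from the ethyl member to the (methoxycarbonyl)methyl member lowers the barrier in electronic energy above the separated molecules at ωB97M-V/def2-TZVP//B3LYP-D3(BJ)/def2-SVP in the gas phase by 2.2 kcal/mol, from 13.7 kcal/mol to 11.5 kcal/mol.

A difference in barriers does not yet say what differs at the transition state of each member, and that has to be looked at bond by bond. C4 is the neighbour of N3 on the carbon side, so C4-C9 is the bond to ask about, and then O7-C2 on the oxygen side. How long is each, and what share of its change has each made? The bond orders are of Wiberg's kind, in the IAO basis, at B3LYP-D3(BJ)/def2-SVP. Set side by side, the two members are about the same in the C4-C9 distance, the O7-C2 distance, the share of its change in bond order that C4-C9 has made and the share of its change in bond order that O7-C2 has made, all at the transition state.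

Where on the path do these saddle points stand? The transition state is early in both members.

And where does the step end, once the new ring is closed? The reaction energy in electronic energy between the separate, relaxed molecules of the two sides at ωB97M-V/def2-TZVP//B3LYP-D3(BJ)/def2-SVP in the gas phase for the ethyl member, -30.1 kcal/mol, and that for the (methoxycarbonyl)methyl member, -30.6 kcal/mol, are about the same.

One check remains for a sceptic: do the barriers on the method that produced the geometries show the same direction? Here the calculation has its own pair of values: the barrier in electronic energy above the separated molecules at B3LYP-D3(BJ)/def2-SVP in the gas phase for the ethyl member, 7.9 kcal/mol, is higher than that for the (methoxycarbonyl)methyl member, 4.5 kcal/mol.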